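Drawn structures: `c1c(c(cc(c1)S(C)(=O)=O)Cl)C(=O)Nc1[c:6]c(N(C[CH:7]=[CH2:8])C(=O)c2cc(OC)cc(c2)OC)c(Cl)cc1>>COc1cc(cc(c1)OC)C(=O)N1c2c(ccc([c:6]2[C@H:7]([CH2:8])C1)NC(c1ccc(S(C)(=O)=O)cc1Cl)=O)Cl`. C6 is the ring carbon drawn as the radical centre. One ring neighbour of C6 bears the tertiary amide nitrogen, and the other bears the second amide nitrogen. The tertiary nitrogen carries the dimethoxybenzoyl group and the allyl group, and chlorine sits on the next ring carbon beyond it. In the allyl group, C7 is the inner alkene carbon and C8 the terminal methylene. C7-C6 forms and C8-C7 becomes a single bond, and the product carries its unpaired electron on C8.

As drawn, the step is a five-membered ring closure by an aryl radical on an allyl group.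

The forecaster reasoned that an aryl sigma radical should be very reactive. The forecaster reasoned that trading only the alkene pi bond for a strong new sigma bond should make the step strongly exothermic. Such a step should have an early transition state, with the forming C7-C6 bond still long. The forecaster thought the cost would come mainly from geometry: the short tether would have to hold the alkene near the ring plane, aligned with the in-plane radical orbital. The forecaster argued that the tertiary amide should push the allyl arm towards C6.

Now the saddle point. The optimised structure has C7-C6 measuring 2.31 Å at the saddle and a C8-C7 distance of 1.35 Å at the transition state. The forecast of 2.30 Å for C7-C6 proved 0.01 Å too short. The alkene bond in the reactant shows C8-C7 of length 1.33 Å at the path's start. The product has C8-C7 at 1.48 Å at the path's end and a C7-C6 distance of 1.52 Å at the product end.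

Now the climb: gas-phase electronic energy is meant, measured from the starting minimum. A neural network potential named OrbMol v2 gave the structures and energies. The step costs a 2.0 kcal/mol barrier. The blind forecast of 6.0 kcal/mol for the barrier was 4.0 kcal/mol too high. For the step as a whole, the calculation finds a reaction energy of -33.9 kcal/mol, between the path's two minima. The path was traced from one starting conformer. The potential approximates ωB97M-V in def2-TZVPD.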